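Start with the bonds in `C/C=C(C)/[CH:5]=[CH:9]\[CH:7]=[CH:3]/[CH3:4]>>C/C=C(\C)[CH2:5]/[CH:9]=[CH:7]\[CH:3]=[CH2:4]`: H4-C4 breaks and H4-C5 forms. The step drawn here, read from left to right, is a [1,5]-sigmatropic hydrogen shift. Now walk along the chain between those two carbons and read what else the drawing asks for. C4-C3 rises to a double bond, C3-C7 drops to a single bond, C7-C9 rises to a double bond and C9-C5 drops to a single bond. On the left, C4 carries H4 at the end of the chain; on the right, C4 is the terminal carbon of a double bond and C5 holds the former H4.

How high is the climb? And when you say "the barrier", what exactly do you mean: which kind of energy, and which level of theory? You need a convention to quote anything. For this case, barriers are counted from the reactant at its lowest located minimum; unless something else is named they are given in electronic energy, in the gas phase, at ωB97M-V/def2-TZVP//B3LYP-D3(BJ)/def2-SVP. On that footing, the calculation gives the step a 39.1 kcal/mol barrier in electronic energy above the reactant at its lowest located minimum at ωB97M-V/def2-TZVP//B3LYP-D3(BJ)/def2-SVP in the gas phase.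

Is that the one number to quote? Stay on the same saddle point and change the kind of energy. With zero-point energy in the count, the step has a 35.8 kcal/mol barrier in electronic energy with zero-point energy above the reactant at its lowest located minimum at ωB97M-V/def2-TZVP//B3LYP-D3(BJ)/def2-SVP in the gas phase. What about enthalpy? Here you find a 35.1 kcal/mol barrier in enthalpy above the reactant at its lowest located minimum at ωB97M-V/def2-TZVP//B3LYP-D3(BJ)/def2-SVP in the gas phase. Free energy comes next, and the step carries a 37.2 kcal/mol barrier in free energy (harmonic, 1 atm) above the reactant at its lowest located minimum at ωB97M-V/def2-TZVP//B3LYP-D3(BJ)/def2-SVP in the gas phase. Treat the low modes after Grimme and you read a 36.7 kcal/mol barrier in free energy (low modes after Grimme, 1 atm) above the reactant at its lowest located minimum at ωB97M-V/def2-TZVP//B3LYP-D3(BJ)/def2-SVP in the gas phase.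

Then comes the standard state. A standard state is the fixed concentration or pressure to which the free energy of a dissolved species is referred. Quoted on a concentration basis, the harmonic treatment gives a 37.2 kcal/mol barrier in free energy (harmonic, 1 M) above the reactant at its lowest located minimum at ωB97M-V/def2-TZVP//B3LYP-D3(BJ)/def2-SVP in the gas phase. The treatment of low modes gives a 36.7 kcal/mol barrier in free energy (low modes after Grimme, 1 M) above the reactant at its lowest located minimum at ωB97M-V/def2-TZVP//B3LYP-D3(BJ)/def2-SVP in the gas phase.

What happens if you keep the structures and change the method? Keeping the structures of the saddle point and of the minima on both sides as B3LYP-D3(BJ)/def2-SVP gave them, the barrier in electronic energy above the reactant at its lowest located minimum in the gas phase is 38.1 kcal/mol at B3LYP-D3(BJ)/def2-SVP, 39.3 kcal/mol at B3LYP-D3(BJ)/6-31G(d), 39.8 kcal/mol at M06-2X/def2-TZVP, 38.4 kcal/mol at ωB97X-D/def2-SVP and 39.1 kcal/mol at ωB97M-V/def2-TZVP. How does each method stand against the one that supplied the geometries? Take them in turn. First, in electronic energy in the gas phase, the change from B3LYP-D3(BJ)/def2-SVP to B3LYP-D3(BJ)/6-31G(d)//B3LYP-D3(BJ)/def2-SVP raises the barrier, counted from the reactant at its lowest located minimum, by 1.2 kcal/mol. Next, in electronic energy in the gas phase, the change from B3LYP-D3(BJ)/def2-SVP to M06-2X/def2-TZVP//B3LYP-D3(BJ)/def2-SVP raises the barrier, counted from the reactant at its lowest located minimum, by 1.7 kcal/mol. Then, in electronic energy in the gas phase, the change from B3LYP-D3(BJ)/def2-SVP to ωB97X-D/def2-SVP//B3LYP-D3(BJ)/def2-SVP moves the barrier, counted from the reactant at its lowest located minimum, by 0.3 kcal/mol, which counts as about the same.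

Where does the step lead? The step shows a reaction energy in electronic energy between the minima at the two ends of the path at B3LYP-D3(BJ)/def2-SVP in the gas phase that comes to 3.3 kcal/mol. The path has a reaction energy in electronic energy between the minima at the two ends of the path at ωB97M-V/def2-TZVP//B3LYP-D3(BJ)/def2-SVP in the gas phase that comes to 2.1 kcal/mol.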